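The bonds to be made and broken carry their atom labels in the drawn reaction: `[CH:6]#[N+:2][NH-:8].CCO[C:3]#[CH:1]>>CCO[c:3]1[cH:6][n:2][nH:8][cH:1]1`. As drawn, from left to right, this step is a 1,3-dipolar cycloaddition of a nitrile imine to an alkyne.

The first molecule is the nitrile imine `[CH:6]#[N+:2][NH-:8]`, a chain of three heavy atoms: C6, N2 and N8. C6 is the carbon end of the chain; it carries one hydrogen and is joined to N2 by a triple bond. N2 stands in the middle, carries no hydrogen and bears the formal positive charge. N8 is the nitrogen end; it carries one hydrogen, bears the formal negative charge and is joined to N2 by a single bond.

The second molecule is the alkyne `[CH:1]#[C:3]OCC`, and its triple bond is C3-C1. C3 carries the ethoxy group through the oxygen atom and has no hydrogen. C1 is the open end of the alkyne and carries one hydrogen.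

Two bonds have to be made. C6-C3 forms between the carbon end of the nitrile imine and the ethoxy-bearing carbon of the alkyne. N8-C1 forms between the nitrogen end of the nitrile imine and the hydrogen-bearing carbon of the alkyne. Nothing has to break outright: every pair of atoms joined on the left of the arrow is still joined on the right. The two triple bonds are what give way. C6-N2 and C3-C1 are each drawn triple on the left and stand as ring bonds on the right. Each of C6, N8 and C1 carries its one hydrogen on both sides of the arrow.

What is new in the product `CCO[c:3]1[cH:6][n:2][nH:8][cH:1]1` is a five-membered ring, closed by the two new bonds, with no formal charge on any atom, the two nitrogens as neighbours, and the ethoxy group on C3, the ring carbon between C6 and C1.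

In this class two molecules meet at the saddle point; level, geometries and harmonic frequencies: B3LYP-D3(BJ)/def2-SVP; ideal gases, 298.15 K, 1 atm each; barriers count from the separated molecules. The Gibbs free energy of activation is the electronic barrier plus the changes in zero-point energy and thermal enthalpy, plus the entropy term, which is minus the temperature times the change in entropy. 7.3 kcal/mol in electronic energy, 19.0 kcal/mol in free energy: a correction of +11.7 kcal/mol. Two molecules become one unit at the saddle point, so free motion turns into vibration: the entropy term alone comes to +11.4 kcal/mol. In the 108 reactions counted for this class the median correction is +12.3 kcal/mol, four in five from +11.3 kcal/mol to +13.9 kcal/mol; here it lies inside that range. Among these reactions a correction of +12.3 kcal/mol brought the electronic barrier to the one in free energy, within a margin of 1.6 kcal/mol, in at least four cases in five. For this reaction the sum is 19.6 kcal/mol, the computed barrier 19.0 kcal/mol: a gap of 0.6 kcal/mol, inside the margin.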